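Two molecules, `c1ccc(-[c:4]2[cH:1][cH:8]o[cH:7]2)cc1` and `FC(F)[CH:6]=[O:3]`, are the shared starting point of four paths, and what differs between the paths is which atoms join and under which name. The phenyl-bearing molecule has a five-membered ring with one oxygen. The phenyl group stands on C4, and C7 and C8 are the two ring carbons bonded to that oxygen, C7 next to C4 and C8 next to C1. In the aldehyde, C6 carries the difluoromethyl group and a double bond to O3.

One pairing joins C7 to C6 and C8 to O3: `c1ccc(-[c:4]2[cH:1][cH:8]o[cH:7]2)cc1.FC(F)[CH:6]=[O:3]>>FC(F)[C@@H:6]1[C@H:7]2O[C@H:8]([CH:1]=[C:4]2c2ccccc2)[O:3]1`. The other joins C8 to C6 and C7 to O3: `c1ccc(-[c:4]2[cH:1][cH:8]o[cH:7]2)cc1.FC(F)[CH:6]=[O:3]>>FC(F)[C@H:6]1[C@@H:8]2O[C@@H:7]([C:4](c3ccccc3)=[CH:1]2)[O:3]1`. The names meta and para go with these two pairings. Each pairing then divides into endo and exo, with the difluoromethyl group as the reference group, giving `FC(F)[C@H:6]1[O:3][C@H:8]2[CH:1]=[C:4](c3ccccc3)[C@@H:7]1O2` for endo meta, `FC(F)[C@H:6]1[O:3][C@@H:8]2[CH:1]=[C:4](c3ccccc3)[C@H:7]1O2` for exo meta, `FC(F)[C@@H:6]1[O:3][C@H:7]2O[C@@H:8]1[CH:1]=[C:4]2c1ccccc1` for endo para and `FC(F)[C@@H:6]1[O:3][C@@H:7]2O[C@H:8]1[CH:1]=[C:4]2c1ccccc1` for exo para. On all four, C6-O3 drops to a single bond and C4-C1 rises to a double bond.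

Two measures will serve at the saddle points, distance and bond order; bond orders are Wiberg bond orders in the IAO basis, at B3LYP-D3(BJ)/def2-SVP. What has to be known? Do the two new bonds of a path come along evenly? How far apart do the four transition states lie, and does any gap go with the pairing or with the name?

Geometry comes before any energy. At each transition state the reacting atoms form a ring of six atoms. Take endo meta: what does its saddle point look like? The optimised structure has C7-C6 at 1.83 Å and C8-O3 at 2.08 Å at the transition state of the endo meta path. How far have those bonds come? There C7-C6 stands at 65% of its change in bond order, while C8-O3 stands at 36% of its change in bond order.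

The same two questions go to exo meta. Its saddle point has C7-C6 at 1.82 Å and C8-O3 at 2.10 Å at the transition state of the exo meta path. There C7-C6 stands at 65% of its change in bond order, while C8-O3 stands at 36% of its change in bond order.

Now the para pairing, beginning with endo. The calculation locates C8-C6 at 1.86 Å and C7-O3 at 2.03 Å at the transition state of the endo para path. There C8-C6 stands at 63% of its change in bond order, while C7-O3 stands at 40% of its change in bond order.

Exo para remains. Its optimised structure has C8-C6 at 1.88 Å and C7-O3 at 2.04 Å at the transition state of the exo para path. There C8-C6 stands at 61% of its change in bond order, while C7-O3 stands at 38% of its change in bond order.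

Now the heights. The setting, unless another is named: electronic energy, ωB97M-V/def2-TZVP//B3LYP-D3(BJ)/def2-SVP, the gas phase, with a barrier measured from the separated molecules. Endo meta has a barrier of 15.2 kcal/mol in electronic energy above the separated molecules at ωB97M-V/def2-TZVP//B3LYP-D3(BJ)/def2-SVP in the gas phase on the endo meta path. Exo meta has a barrier of 14.9 kcal/mol in electronic energy above the separated molecules at ωB97M-V/def2-TZVP//B3LYP-D3(BJ)/def2-SVP in the gas phase on the exo meta path. Endo para shows a barrier of 15.7 kcal/mol in electronic energy above the separated molecules at ωB97M-V/def2-TZVP//B3LYP-D3(BJ)/def2-SVP in the gas phase on the endo para path. Exo para comes to a barrier of 16.3 kcal/mol in electronic energy above the separated molecules at ωB97M-V/def2-TZVP//B3LYP-D3(BJ)/def2-SVP in the gas phase on the exo para path.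

Does the name separate the two meta paths? The barrier in electronic energy above the separated molecules at ωB97M-V/def2-TZVP//B3LYP-D3(BJ)/def2-SVP in the gas phase of the endo meta path and that of the exo meta path lie 0.3 kcal/mol apart, which counts as about the same. The exo meta path and the endo meta path lie too close to name a winner.

And the other pairs? The barrier in electronic energy above the separated molecules at ωB97M-V/def2-TZVP//B3LYP-D3(BJ)/def2-SVP in the gas phase of the exo meta path and that of the endo para path lie 0.8 kcal/mol apart, which counts as about the same. Within the para pairing, the barrier in electronic energy above the separated molecules at ωB97M-V/def2-TZVP//B3LYP-D3(BJ)/def2-SVP in the gas phase on the exo para path, 16.3 kcal/mol, and that on the endo para path, 15.7 kcal/mol, are about the same. Across the two exo paths, from the exo para path to the exo meta path the barrier in electronic energy above the separated molecules at ωB97M-V/def2-TZVP//B3LYP-D3(BJ)/def2-SVP in the gas phase goes down by 1.4 kcal/mol, from 16.3 kcal/mol to 14.9 kcal/mol. Over all four paths, the calculation has a range of 1.4 kcal/mol between the lowest and the highest value of the barrier in electronic energy above the separated molecules at ωB97M-V/def2-TZVP//B3LYP-D3(BJ)/def2-SVP in the gas phase in the series.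

Which new bond is further along at each saddle point? At the transition state of the endo meta path, C7-C6 is further along than C8-O3, and C7-C6 is further along than C8-O3 at the transition state of the exo meta path. On the para side, at the transition state of the endo para path, C7-O3 is less advanced than C8-C6. Where do the saddle points stand along their paths? The transition state is central in all four paths.

What do the products bring? In rising order of the reaction energy in electronic energy between the separate, relaxed molecules of the two sides at ωB97M-V/def2-TZVP//B3LYP-D3(BJ)/def2-SVP in the gas phase: the exo meta path, -7.6 kcal/mol, and the exo para path, -7.4 kcal/mol, and the endo meta path, -6.9 kcal/mol, and the endo para path, -6.7 kcal/mol, about the same.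

One pair of values remains for the meta paths. Exo meta has a barrier of 11.9 kcal/mol in electronic energy above the separated molecules at B3LYP-D3(BJ)/def2-SVP in the gas phase on the exo meta path. Endo meta has a barrier of 11.9 kcal/mol in electronic energy above the separated molecules at B3LYP-D3(BJ)/def2-SVP in the gas phase on the endo meta path.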